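Student: How high is the barrier when `C=CC(C)(O)/C(C)=C\C` rearranges to `C/C=C(/C)C(C)C(C)=O`, and what does the transition state look like?

A good way in is to listen to somebody who had to answer without a computer. A forecaster was shown the two structures, the list of bonds that change, and the method and medium of the calculation. It saw no energy, no length and no bond order. Here is the labelled reaction: `C/C=[C:4](/C)[C:9](C)([OH:5])[CH:1]=[CH2:2]>>C/C=[C:4](/C)[CH:1]([C:9](C)=[O:5])[CH3:2]`.

Read the drawings yourself. In the reactant C9 bears the hydroxyl group O5-H5, a methyl group, the vinyl group made of C1 and C2, and the alkenyl carbon C4. In the product C4 is bonded to C1, the former H5 is bonded to C2, and C9 is a carbonyl carbon. So C9-C4 breaks and O5-H5 breaks, while C4-C1 forms and C2-H5 forms. C1-C2 drops to a single bond, and C9-O5 rises to a double bond. The reacting atoms form a ring of six atoms at the transition state.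

Now the reasoning from the structures alone. The forecaster reasoned that the pi electrons of the migrating alkenyl carbon would stabilise a bridged arrangement. It thought that the new carbonyl group and the delivery of hydrogen to the terminal carbon should both help. The forecaster argued that losing a carbon-carbon bond and the bond from oxygen to hydrogen within one neutral cyclic event should nevertheless be costly, and it guessed its barrier from that balance. For the geometry it expected the hydrogen to sit between oxygen and carbon, with both of its bonds stretched to intermediate lengths. The forecaster pictured bond making and bond breaking as balanced, so it expected a central transition state.

Next, the geometry of the saddle point. The calculation gives 1.94 Å for C9-C4 and 1.01 Å for O5-H5 and 1.67 Å for C4-C1 and 1.93 Å for C2-H5 at the transition state. To say how much of each bond is there we need a convention: charges are IAO charges and bond orders are Wiberg bond orders in the IAO basis, at B3LYP-D3(BJ)/def2-SVP on the data set's geometries. For the two bonds of the migrating carbon the calculation finds a C9-C4 bond order of 0.40 at the transition state and a C4-C1 bond order of 0.72. For the two bonds of the hydrogen it finds an O5-H5 bond order of 0.71 and a C2-H5 bond order of 0.13. In shares of the whole change: O5-H5 has made 18% of its change in bond order, and C2-H5 has made 14% of its change in bond order. Setting carbon shift against hydrogen transfer: at the transition state, C9-C4 is further along than O5-H5, and at the transition state, C2-H5 is less advanced than C4-C1. The terminal carbon and the hydrogen carry a charge of -0.63 e on C2 at the transition state and a charge of 0.33 e on H5. Over the four bonds, the four forming and breaking bonds have made 41% of their change in bond order on average.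

Now your question about height, and a word on bookkeeping goes with it: barriers are counted from the reactant as the data set optimised it on its own; unless something else is named they are given in electronic energy, in the gas phase, at B3LYP-D3/TZVP. The RGD1 data set reports no path followed from this saddle point at a DFT level; it assigned the saddle point to this reaction with a trained classifier; the energies, at B3LYP-D3/TZVP, are the set's own, and the bond orders and charges are ours, at B3LYP-D3(BJ)/def2-SVP on the set's geometries. The data set lists this step in the opposite direction: the side told here as the reactant is the one that it lists as the product, and the barrier told here is counted from the data set's own energies of the saddle point and of that side. The calculation gives a barrier in electronic energy at B3LYP-D3/TZVP in the gas phase (above the reactant as the data set optimised it on its own) that comes to 68.4 kcal/mol. For the balance between the two sides it gives a reaction energy in electronic energy at B3LYP-D3/TZVP in the gas phase (between the molecules of the two sides, each as the data set optimised it on its own) that comes to -22.0 kcal/mol. The way back has a reverse barrier in electronic energy at B3LYP-D3/TZVP in the gas phase (above the product as the data set optimised it on its own) that comes to 90.4 kcal/mol.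

That leaves the comparison, item by item. On the barrier: the blind forecast of 41.0 kcal/mol for the barrier in electronic energy at B3LYP-D3/TZVP in the gas phase (above the reactant as the data set optimised it on its own) came out 27.4 kcal/mol too low. On the bond from oxygen to hydrogen: the blind forecast of 1.25 Å for O5-H5 at the transition state came out 0.24 Å too long. On the new bond from carbon to hydrogen: the forecast of 1.40 Å for C2-H5 came out 0.53 Å too short. On the character of the saddle point: the blind forecast that the transition state would be central holds: the saddle point is central.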